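From `C[C:3]#[N+:7][CH-:1][C:9](C1OCCO1)=[CH2:8]>>C[C:3]1=[N:7][CH:1]=[C:9](C2OCCO2)[CH2:8]1`, what sits where: a methyl group on C3, a bare methylene end at C8, and next to that end, on C9, a dioxolane ring joined through the carbon between its two oxygens. The step drawn here, read from left to right, is a 1,5-electrocyclisation of a C-vinyl nitrile ylide. Left side: an open chain running C3, N7, C1, C9, C8, with C3 and C8 as the two carbons that get bonded. C3-N7 is drawn as a triple bond and C9-C8 as a double bond. N7 carries a formal plus charge and C1, a carbon with one hydrogen, a formal minus charge. Right side: a molecule with a new five-membered ring of four carbons and one nitrogen. The one new bond is C3-C8, and it closes that ring. Nothing is gone outright: the drawing has no bond breaking. The rest of the change is in bond multiplicity. C3-N7 is a double bond on the right. C9-C8 drops to a single bond. C1-C9 rises to a double bond. N7 and C1 hold no formal charge on the right. C3 has two non-hydrogen neighbours on the left and three on the right; C8 has one on the left and two on the right. Both reaction energies are differences between the reactant and the product, each at its lowest located minimum, product side less reactant side; a single level serves throughout, B3LYP-D3(BJ)/def2-SVP in the gas phase, for geometries and harmonic frequencies too; the class is one in which one molecule becomes another; 298.15 K, every species an ideal gas at 1 atm. This step has an electronic reaction energy of -42.1 kcal/mol; in free energy it stands at -39.2 kcal/mol: a correction of +2.9 kcal/mol. +1.9 kcal/mol is the entropy term by itself: with the count of molecules unchanged, translation carries over and rotation nearly so; the remaining +1.0 kcal/mol of the correction comes from zero-point energy and thermal enthalpy. Taking every class together, over 14,077 computed steps in which one molecule becomes another, none larger than 26 non-hydrogen atoms, 0.0 kcal/mol is the median correction, and from -1.7 kcal/mol to +2.8 kcal/mol lie four in five; so a step of no known class is estimated by its electronic reaction energy unchanged, with 2.8 kcal/mol as the margin. Counting this class alone, 99 steps give a median correction of +3.4 kcal/mol, four in five between +2.6 kcal/mol and +4.0 kcal/mol; this step's own correction lies inside that range. With the class known, add 3.4 kcal/mol to a further step's electronic reaction energy to get the one in free energy, with a margin of 0.8 kcal/mol, that range's farthest reach from its median; both margins are on the correction between the two kinds of energy, neither on the level's own error. Worked on this step, the rule by the count of molecules keeps -42.1 kcal/mol; computed: -39.2 kcal/mol; 2.9 kcal/mol apart, outside the count's margin of 2.8 kcal/mol. Worked with the class's median, -42.1 kcal/mol plus 3.4 kcal/mol comes to -38.7 kcal/mol, 0.5 kcal/mol from the computed -39.2 kcal/mol, inside the class's margin of 0.8 kcal/mol; here the class's rule comes nearer. This step's electronic reaction energy is better taken from ωB97M-V/def2-TZVP, which on the same geometries gives -51.5 kcal/mol.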